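Two bonds have to be made in `CCOC(=O)[N-:7]/[N+:9](C)=[N:3]/C.C[CH:5]=[CH2:8]>>CCOC(=O)[N:7]1[N:9](C)[N:3](C)[CH2:8][C@@H:5]1C`: N3-C8 forms and N7-C5 forms. N3-N9 drops to a single bond, and C8-C5 drops to a single bond. Both are drawn double on the left and single on the right.

The azimine `CCOC(=O)[N-:7]/[N+:9](C)=[N:3]/C` offers a chain of three nitrogens. N7 stands at one end of that chain, with the formal negative charge and the ester group. N9 stands in the middle, with the formal positive charge and a methyl group. N3 stands at the other end and bears a methyl group of its own. The alkene `[CH2:8]=[CH:5]C` has two carbons to offer: C5, which bears a methyl group, and C8, a bare methylene end. The labels pair N3 with C8 and N7 with C5, so each end of the nitrogen chain meets one alkene carbon.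

The product `CCOC(=O)[N:7]1[C@@H:5](C)[CH2:8][N:3](C)[N:9]1C` is a ring of five atoms, three nitrogens and two carbons, and it holds no formal charges. C5 keeps its methyl group and stands between N7 and C8, while N9 stands between N7 and N3. N9 and N3 still carry their methyl groups, and the ester group stays on N7.

The step drawn here, read from left to right, is a 1,3-dipolar cycloaddition of an azimine to an alkene. The transition state in the calculation has the exo shape. The bond orders are of Wiberg's kind, in the IAO basis. What follows is electronic energy at B3LYP-D3(BJ)/def2-SVP in the gas phase wherever nothing else is named, with each barrier counted from the complex of the two partners.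

Two pairs of atoms are to be watched along the path: N3 with C8, and N7 with C5. For these four atoms, at 2% of the stretch of the path in which the bonds change the electronic energy at B3LYP-D3(BJ)/def2-SVP in the gas phase is 4.6 kcal/mol above the complex of the two partners, with N3-C8 at 2.72 Å (bond order 0.05), N7-C5 at 2.64 Å (0.05).

How high is the barrier to joining N3 to C8 and N7 to C5? The calculation gives a barrier of 12.1 kcal/mol in electronic energy above the complex of the two partners at B3LYP-D3(BJ)/def2-SVP in the gas phase, and beside it stands a barrier of 17.2 kcal/mol in electronic energy above the complex of the two partners at ωB97M-V/def2-TZVP//B3LYP-D3(BJ)/def2-SVP in the gas phase.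

Where does the transition state lie? The transition state comes at 51% of the stretch of the path in which the bonds change. In the calculation, judged by how far the bond changes have come, the transition state is early. The path runs in one stage.

Look again at N3-C8 and N7-C5: at 76% of the stretch of the path in which the bonds change the electronic energy at B3LYP-D3(BJ)/def2-SVP in the gas phase is 1.9 kcal/mol above the complex of the two partners, with N3-C8 at 1.78 Å (bond order 0.77), N7-C5 at 1.90 Å (0.64). At 76% of that stretch the path is not yet at its end: the energy there lies 34.9 kcal/mol above the minimum at the product end of the path. The step as a whole has a reaction energy in electronic energy between the minima at the two ends of the path at B3LYP-D3(BJ)/def2-SVP in the gas phase that comes to -33.0 kcal/mol.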